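The question is which bonds the step below makes and changes, and where the step stands within its class. In `C/[N:8]=[N+:4](\C)[N-:1]C(=O)C(F)(F)F.C[C:7](CC#N)=[CH2:6]>>C[N:8]1[N:4](C)[N:1](C(=O)C(F)(F)F)[C@@:7](C)(CC#N)[CH2:6]1`, methyl groups sit on N8 and on N4, a trifluoroacetyl group sits on N1, and a methyl group and a cyanomethyl group sit on C7, next to the methylene end C6. The step drawn here, read from left to right, is a 1,3-dipolar cycloaddition of an azimine to an alkene. The azimine `C/[N:8]=[N+:4](\C)[N-:1]C(=O)C(F)(F)F` is an open chain of three nitrogens in the order N8, N4, N1. A double bond joins N8 to N4, N4 bears the formal positive charge, and N1 bears the formal negative charge. The carbonyl carbon on N1 carries the trifluoromethyl group. The alkene `[CH2:6]=[C:7](C)CC#N` has its double bond between C6 and C7, and its cyanomethyl group is a methylene carbon that carries the cyano group. The product `C[N:8]1[CH2:6][C@:7](C)(CC#N)[N:1](C(=O)C(F)(F)F)[N:4]1C` is a saturated five-membered ring of three nitrogens and two carbons, and it has no formal charges. Two bonds are new on the product side: N8-C6 and N1-C7. No bond is drawn as broken outright. N8-N4 drops to a single bond, and C6-C7 drops to a single bond. C7 bears four different neighbours in the product: N1, C6, the methyl group and the cyanomethyl group. The product is drawn with one defined configuration at this centre. Both levels are run on one set of geometries, from B3LYP-D3(BJ)/def2-SVP; a reaction energy is the difference between the separate, relaxed molecules of the two sides; electronic energies in the gas phase are used throughout. For this step the calculation gives a reaction energy of -33.9 kcal/mol at B3LYP/def2-SVP and of -46.5 kcal/mol at B3LYP-D3(BJ)/def2-SVP: a shift of -12.6 kcal/mol. Within the class, over 232 counted steps, shifts run from -10.9 kcal/mol to -7.8 kcal/mol in eight cases of ten, with a median of -9.4 kcal/mol; this step, one of those counted, lies under that span. For a further step of this class, the class's rule gives its reaction energy at B3LYP-D3(BJ)/def2-SVP as the one at B3LYP/def2-SVP less 9.4 kcal/mol, with a margin of 1.6 kcal/mol (how far the span above reaches from its median); what the margin covers is the shift's spread among the counted steps, not the error of either level. This step by the rule: -33.9 kcal/mol less 9.4 kcal/mol comes to -43.3 kcal/mol, against -46.5 kcal/mol at B3LYP-D3(BJ)/def2-SVP; the difference, 3.2 kcal/mol, is outside the margin.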